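I start with the drawing. `C[C:1](C)=[S+:7][O-:6].CCOC[C:3]#[CH:8]>>CCOC[C:3]1=[CH:8][C:1](C)(C)[S:7][O:6]1` C1 carries two methyl groups and a double bond to S7. S7 carries O6, and the formal charges sit there: plus on S7, minus on O6. In the other molecule, C3 and C8 are joined by a triple bond. C3 carries the ethoxymethyl group, and C8 carries one hydrogen. On the right, C1-C8 and O6-C3 are new bonds, so two bonds form and a ring closes. C1-S7 drops to a single bond. C8-C3 is drawn as a double bond in the product.

As drawn, from left to right, this step is a 1,3-dipolar cycloaddition of a sulfine (a thiocarbonyl oxide) to an alkyne.

At the saddle point the reacting atoms form a ring of five atoms. That saddle point and the minima on both sides were optimised at B3LYP-D3(BJ)/def2-SVP. Every other level is a single point on those geometries. Two questions are open. How high is the barrier? What does each of the other levels give for this one saddle point?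

I fix the convention now: unless something else is named, an energy here is an electronic energy at B3LYP-D3(BJ)/def2-SVP in the gas phase and a barrier is counted from the separated molecules. The calculation gives a 13.1 kcal/mol barrier above the separated molecules, in electronic energy at B3LYP-D3(BJ)/def2-SVP in the gas phase. Now I keep the functional and change the basis set. This single point comes to a 12.1 kcal/mol barrier above the separated molecules, in electronic energy at B3LYP-D3(BJ)/6-31G(d)//B3LYP-D3(BJ)/def2-SVP in the gas phase. Next I keep that basis set and change the functional. Here the step has a 15.6 kcal/mol barrier above the separated molecules, in electronic energy at M06-2X/6-31G(d)//B3LYP-D3(BJ)/def2-SVP in the gas phase. One level remains, with another functional and another basis set. The computed value there is a 23.2 kcal/mol barrier above the separated molecules, in electronic energy at ωB97M-V/def2-TZVP//B3LYP-D3(BJ)/def2-SVP in the gas phase.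

Now the reaction energies, in the same order. I begin with a reaction energy that comes to -61.7 kcal/mol between the separate, relaxed molecules of the two sides, in electronic energy at B3LYP-D3(BJ)/def2-SVP in the gas phase. The next single point has a reaction energy that comes to -60.7 kcal/mol between the separate, relaxed molecules of the two sides, in electronic energy at B3LYP-D3(BJ)/6-31G(d)//B3LYP-D3(BJ)/def2-SVP in the gas phase. The third gives a reaction energy that comes to -66.2 kcal/mol between the separate, relaxed molecules of the two sides, in electronic energy at M06-2X/6-31G(d)//B3LYP-D3(BJ)/def2-SVP in the gas phase. The last gives a reaction energy that comes to -50.0 kcal/mol between the separate, relaxed molecules of the two sides, in electronic energy at ωB97M-V/def2-TZVP//B3LYP-D3(BJ)/def2-SVP in the gas phase.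

I go back to the barrier and take each level in turn against the level of the geometry. I begin with the change of basis set: set against B3LYP-D3(BJ)/def2-SVP, B3LYP-D3(BJ)/6-31G(d)//B3LYP-D3(BJ)/def2-SVP moves the barrier, counted from the separated molecules, by 1.0 kcal/mol: the two values count as about the same; both barriers are in electronic energy in the gas phase. Then comes the change of functional: set against B3LYP-D3(BJ)/def2-SVP, M06-2X/6-31G(d)//B3LYP-D3(BJ)/def2-SVP raises the barrier, counted from the separated molecules, by 2.5 kcal/mol; both barriers are in electronic energy in the gas phase. I finish with the remaining level: set against B3LYP-D3(BJ)/def2-SVP, ωB97M-V/def2-TZVP//B3LYP-D3(BJ)/def2-SVP raises the barrier, counted from the separated molecules, by 10.1 kcal/mol; both barriers are in electronic energy in the gas phase.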